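Fluoro member: `F[C@@H:5]1[CH:4]=[CH:1][S:3]1>>F/[CH:5]=[CH:4]/[CH:1]=[S:3]`. 4-fluorophenyl member: `Fc1ccc([C@H:5]2[CH:4]=[CH:1][S:3]2)cc1>>Fc1ccc(/[CH:5]=[CH:4]/[CH:1]=[S:3])cc1`.

Read from left to right, both reactions drawn here are of one class: each is a four-electron ring opening of a 2H-thiete.

Same core in both: a four-membered ring of S3, C1, C4 and C5, with a double bond between C1 and C4, and sulfur bonded to C1 and C5. C5 is the ring's one saturated carbon; it carries a hydrogen and the varied group, and it is a stereocentre as drawn. The bond changes are the same in both too. S3-C5 breaks, and that is the one bond broken; no new bond forms between atoms that were apart. C1-C4 drops to a single bond. S3-C1 rises to a double bond. C4-C5 rises to a double bond. The one difference sits on C5, an end of the bond that breaks. In the fluoro member a fluorine atom is bonded straight to C5. In the 4-fluorophenyl member C5 bears a benzene ring, and the fluorine sits on that ring, opposite the point of attachment, outside the reacting atoms. The products: the fluoro member gives an open chain with fluorine on C5 and sulfur doubly bonded to C1 at the other end, the 4-fluorophenyl member the same chain with its fluorinated benzene ring on C5, both drawn trans about C4-C5.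

No structure is optimised anew for either level: the geometries are those of B3LYP-D3(BJ)/def2-SVP; the two barriers have the same kind of zero: the reactant at its lowest located minimum; which barrier is the lower is said only for gaps over 1.0 kcal/mol; the numbers compared are electronic energies in the gas phase. The fluoro member comes to a barrier of 14.3 kcal/mol at B3LYP-D3(BJ)/def2-SVP, the 4-fluorophenyl member to one of 14.0 kcal/mol; with 0.3 kcal/mol between the two, the barriers are too close to call. At B3LYP-D3(BJ)/def2-TZVP the calculation gives 15.4 kcal/mol for the fluoro member and 13.7 kcal/mol for the 4-fluorophenyl member; the 4-fluorophenyl member's is the lower by 1.7 kcal/mol. Going from B3LYP-D3(BJ)/def2-SVP to B3LYP-D3(BJ)/def2-TZVP, the barrier of the fluoro member moves by +1.1 kcal/mol, that of the 4-fluorophenyl member by -0.3 kcal/mol; the gap between the two, counted as the 4-fluorophenyl member's barrier less the fluoro member's, changes from -0.3 kcal/mol to -1.7 kcal/mol, by 1.4 kcal/mol. With 120 pairs of 97 reactions of this class counted, a gap moves by 0.3 kcal/mol in the median where a barrier moves by 0.2 kcal/mol (sizes alone), and by 0.6 kcal/mol or less in eight pairs of ten; 76 of the pairs have a gap that is called at B3LYP-D3(BJ)/def2-SVP: at B3LYP-D3(BJ)/def2-TZVP the order is kept in 70 of these, turned round in none and too close to call in 6; this pair is among those counted. With a further pair of the class in view, the estimate of the gap at B3LYP-D3(BJ)/def2-TZVP is the gap at B3LYP-D3(BJ)/def2-SVP, to within 0.6 kcal/mol in eight cases of ten; a single barrier moves no further here than a gap: 0.2 kcal/mol in the median against 0.3 kcal/mol; these numbers leave aside how near either level comes to the truth. This pair's own move of the gap, 1.4 kcal/mol, lies beyond the 0.6 kcal/mol that covers eight cases of ten; too close to call at B3LYP-D3(BJ)/def2-SVP, the pair's order is called at B3LYP-D3(BJ)/def2-TZVP: the 4-fluorophenyl member has the lower barrier.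

How often such an estimate holds was counted on some computed cases of the class; for further cases it may hold less often.

B3LYP-D3(BJ)/def2-TZVP puts the barriers too low: on the same geometries ωB97M-V/def2-TZVP gives 20.7 kcal/mol for the fluoro member and 21.6 kcal/mol for the 4-fluorophenyl member. By those values the two barriers are too close to rank.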